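Look at the two molecules as drawn before you think of any energy. The diene `F[C:2]([CH:4]=[CH2:1])=[CH2:3]` has four carbons in a row, C1, C4, C2 and C3, and the fluorine sits on C2, an inner carbon; both ends, C1 and C3, are methylene groups. The other partner, `O=C1CC[CH:6]=[C:7]1Br`, is a five-membered ring with a keto group. Its double bond is C7-C6. Where is the bromine? On C7, the carbon next to the carbonyl carbon, while C6 bears a hydrogen.

What must happen to reach `O=C1CC[C@@H:6]2[CH2:3][C:2](F)=[CH:4][CH2:1][C@:7]12Br`? Two bonds form, C1-C7 and C3-C6. In the drawn structures C1-C4 drops to a single bond, C2-C3 drops to a single bond, C7-C6 drops to a single bond, and C4-C2 rises to a double bond that still carries the fluorine. At the saddle point the reacting atoms form a ring of six, and the approach is exo. That saddle point and the minima on both sides were optimised at B3LYP-D3(BJ)/def2-SVP; every other level you meet below is a single point on those structures.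

Now the open questions. How high is the barrier at the level of the geometries? Which way, and by how much, does each other level shift it? You need a convention for that: barriers are counted from the separated molecules; unless something else is named they are given in electronic energy, in the gas phase, at B3LYP-D3(BJ)/def2-SVP.

Begin with the shifts. Take the same name without its added term: set against B3LYP-D3(BJ)/def2-SVP, B3LYP/def2-SVP//B3LYP-D3(BJ)/def2-SVP raises the barrier, counted from the separated molecules, by 11.5 kcal/mol, both in electronic energy in the gas phase. Next in line, set against B3LYP-D3(BJ)/def2-SVP, PBE0-D3(BJ)/def2-SVP//B3LYP-D3(BJ)/def2-SVP lowers the barrier, counted from the separated molecules, by 1.8 kcal/mol, both in electronic energy in the gas phase. Then you go on: set against B3LYP-D3(BJ)/def2-SVP, ωB97X-D/def2-SVP//B3LYP-D3(BJ)/def2-SVP raises the barrier, counted from the separated molecules, by 4.0 kcal/mol, both in electronic energy in the gas phase. One level with another basis set remains: set against B3LYP-D3(BJ)/def2-SVP, M06-2X/def2-TZVP//B3LYP-D3(BJ)/def2-SVP raises the barrier, counted from the separated molecules, by 6.3 kcal/mol, both in electronic energy in the gas phase.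

And the barriers themselves? The starting value is a 15.8 kcal/mol barrier in electronic energy above the separated molecules at B3LYP-D3(BJ)/def2-SVP in the gas phase. The single points on these structures give a 27.3 kcal/mol barrier in electronic energy above the separated molecules at B3LYP/def2-SVP//B3LYP-D3(BJ)/def2-SVP in the gas phase. After it comes a 14.1 kcal/mol barrier in electronic energy above the separated molecules at PBE0-D3(BJ)/def2-SVP//B3LYP-D3(BJ)/def2-SVP in the gas phase. The fourth entry is a 19.9 kcal/mol barrier in electronic energy above the separated molecules at ωB97X-D/def2-SVP//B3LYP-D3(BJ)/def2-SVP in the gas phase. The series of barriers closes with a 22.1 kcal/mol barrier in electronic energy above the separated molecules at M06-2X/def2-TZVP//B3LYP-D3(BJ)/def2-SVP in the gas phase.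

What does the step release? For the geometries' own level the computed value is a -43.5 kcal/mol reaction energy in electronic energy between the separate, relaxed molecules of the two sides at B3LYP-D3(BJ)/def2-SVP in the gas phase. The single points yield a -32.9 kcal/mol reaction energy in electronic energy between the separate, relaxed molecules of the two sides at B3LYP/def2-SVP//B3LYP-D3(BJ)/def2-SVP in the gas phase. You then find a -52.9 kcal/mol reaction energy in electronic energy between the separate, relaxed molecules of the two sides at PBE0-D3(BJ)/def2-SVP//B3LYP-D3(BJ)/def2-SVP in the gas phase. Beside it stands a -50.0 kcal/mol reaction energy in electronic energy between the separate, relaxed molecules of the two sides at ωB97X-D/def2-SVP//B3LYP-D3(BJ)/def2-SVP in the gas phase. The remaining value is a -41.5 kcal/mol reaction energy in electronic energy between the separate, relaxed molecules of the two sides at M06-2X/def2-TZVP//B3LYP-D3(BJ)/def2-SVP in the gas phase.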